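Question: for the reaction `C[C:4](C)=[S+:9][O-:8].c1coc([C:3]2=[CH:5]CCC2)n1>>C[C:4]1(C)[S:9][O:8][C@@:3]2(c3ncco3)CCC[C@@H:5]12`, what happens along the path, where does the transition state lie, and do the new bonds change together or one after the other?

Two bonds have to be made, and no bond has to break. C4-C5 forms between the carbon of the sulfine and the ring carbon that carries a hydrogen, and O8-C3 forms between the sulfine oxygen and the ring carbon that carries the substituent. Two further bonds lose order: C4-S9 drops to a single bond, and C5-C3 drops to a single bond. As drawn, from left to right, this step is a 1,3-dipolar cycloaddition of a sulfine (a thiocarbonyl oxide) to an alkene.

The structures show what is joined to what. The sulfine `C[C:4](C)=[S+:9][O-:8]` has two methyl groups on C4, and C4 is double bonded to S9, which bears a positive formal charge. O8 is bonded to S9 and bears a negative formal charge. The alkene `[CH:5]1=[C:3](c2ncco2)CCC1` is a cyclopentene: C3 and C5 are the two carbons of its double bond, C3 holds the five-membered ring with oxygen and nitrogen, C5 holds one hydrogen, and three methylene groups close the carbocycle. The new bonds tie C4 to C5 and O8 to C3, so the atoms C4, S9, O8, C3 and C5 end up in one ring. In the drawn product `C[C:4]1(C)[S:9][O:8][C@@:3]2(c3ncco3)CCC[C@@H:5]12`, that ring keeps the two methyl groups on C4 and shares C3 and C5 with the carbocycle, while C3 keeps the ring with oxygen and nitrogen.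

Three things are open. Where on the path does the transition state lie? How high is it? Do C4-C5 and O8-C3 change together or one after the other?

Two conventions come in here. Barriers are counted from the complex of the two partners; unless something else is named they are given in electronic energy, in the gas phase, at B3LYP-D3(BJ)/def2-SVP. Bond orders are Wiberg bond orders in the IAO basis.

The position of the saddle point comes from the path itself. The transition state comes at 40% of the stretch of the path in which the bonds change. For the pairs C4 with C5 and O8 with C3, at 40% of the stretch of the path in which the bonds change the electronic energy at B3LYP-D3(BJ)/def2-SVP in the gas phase is 18.4 kcal/mol above the complex of the two partners, with C4-C5 at 2.13 Å (bond order 0.45), O8-C3 at 2.32 Å (0.24). Judged by how far the bond changes have come, the transition state is early.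

The height of the step comes from that same structure. The calculation gives a barrier of 18.4 kcal/mol in electronic energy above the complex of the two partners at B3LYP-D3(BJ)/def2-SVP in the gas phase. On the same geometry the step carries a barrier of 27.0 kcal/mol in electronic energy above the complex of the two partners at ωB97M-V/def2-TZVP//B3LYP-D3(BJ)/def2-SVP in the gas phase.

Which of the two new bonds has come further at the saddle point? At the transition state, O8-C3 is less advanced than C4-C5. And over the whole stretch? Along the path O8-C3 lags behind C4-C5. C4-C5 reaches half of its change at 42% of the stretch of the path in which the bonds change, and O8-C3 reaches half of its change at 63% of that stretch. How many stages does the path have? The path has a single stage.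

Past the saddle point, the same two pairs of atoms are the next thing to look at. Next, at 74% of the stretch of the path in which the bonds change the electronic energy at B3LYP-D3(BJ)/def2-SVP in the gas phase is 2.5 kcal/mol above the complex of the two partners, with C4-C5 at 1.68 Å (bond order 0.89), O8-C3 at 1.98 Å (0.58). The point at 74% of that stretch is not the path's end: its energy stands 26.8 kcal/mol above the minimum at the product end of the path. The step shows a -24.3 kcal/mol reaction energy in electronic energy between the minima at the two ends of the path at B3LYP-D3(BJ)/def2-SVP in the gas phase.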